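`C[N:8]([CH:9]=[O:1])[Si:3](C)(C)C>>C/[N:8]=[CH:9]/[O:1][Si:3](C)(C)C`

`C[N:8]([C:9](c1ccco1)=[O:1])[Si:3](C)(C)C>>C/[N:8]=[C:9](\c1ccco1)[O:1][Si:3](C)(C)C`

One class holds both reactions shown: taken from left to right as drawn, either one is a 1,3-shift of a silyl group from nitrogen to oxygen.

Both the hydrogen member and the 2-furyl member are built on one unit: nitrogen N8 with a methyl group, carbon C9, oxygen O1, and the silicon Si3 of a trimethylsilyl group. Left-hand side, each member: N8 has three single bonds, to the methyl carbon, to C9 and to Si3, and O1 is a carbonyl oxygen on C9. Right-hand side, each member: N8 is bonded to the methyl carbon and C9 only, and O1 links C9 to Si3. New on the right: the Si3-O1 bond forms. Gone from the left: the Si3-N8 bond breaks. N8-C9 rises to a double bond and C9-O1 drops to a single bond. The one changed group is the substituent on C9: a hydrogen atom in the hydrogen member, a 2-furyl ring in the 2-furyl member, attached through the ring carbon next to the ring oxygen. It stands on C9 on both sides, so directly on an atom whose bonds change. Si3 is two bonds away from C9 on each side.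

The structures of reactants and products were optimised once, at B3LYP-D3(BJ)/def2-SVP, and both levels use them; gas phase and electronic energy are common to the four reaction energies; one definition serves both members: right-hand side less left-hand side, taken between the reactant and the product, each at its lowest located minimum; lower means further towards the negative; at 1.0 kcal/mol or less apart, two reaction energies are too close to call.

For the reaction energy at B3LYP/def2-SVP the calculation returns 1.9 kcal/mol for the hydrogen member and 1.1 kcal/mol for the 2-furyl member, 0.8 kcal/mol from each other: no lower member is named.

The hydrogen member has a reaction energy of 4.0 kcal/mol at B3LYP-D3(BJ)/def2-SVP, the 2-furyl member one of 2.9 kcal/mol; the two differ by 1.1 kcal/mol, with the 2-furyl member the lower.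

Subtracting the hydrogen member's reaction energy from the 2-furyl member's gives the energy of a formal exchange: the 2-furyl member's reaction forwards, the hydrogen member's backwards.

On going from B3LYP/def2-SVP to B3LYP-D3(BJ)/def2-SVP the reaction energy of the hydrogen member shifts by +2.1 kcal/mol, the one of the 2-furyl member by +1.8 kcal/mol; that takes the difference from -0.8 kcal/mol to -1.1 kcal/mol: a change of 0.3 kcal/mol.

The count for this class covers 244 pairs built from 171 reactions: this change of level shifts a reaction energy by 1.9 kcal/mol and the difference within a pair by 0.2 kcal/mol, median sizes; in eight pairs out of ten the difference changes by at most 0.5 kcal/mol; a lower member can be named at B3LYP/def2-SVP in 115 pairs: at B3LYP-D3(BJ)/def2-SVP the same member is lower in 104, the other in none, and the call is too close in 11; the pairs counted for the class include this pair.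

In the case of one more pair from this class, no correction is applied: the difference at B3LYP/def2-SVP is taken over at B3LYP-D3(BJ)/def2-SVP, and eight times out of ten that misses by 0.5 kcal/mol or less; the lower member stays the lower in 104 of 115 pairs that can be ranked; single reaction energies are shifted at least twice as much, 1.9 kcal/mol against 0.2 kcal/mol in the median; agreement between the two settings is counted; the accuracy of either level is a separate matter.

This pair's own difference changes by 0.3 kcal/mol between the two settings, within the rule's 0.5 kcal/mol; the call is too close at B3LYP/def2-SVP; at B3LYP-D3(BJ)/def2-SVP the lower reaction energy belongs to the 2-furyl member.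

How often such an estimate holds was counted on some computed cases of the class; for further cases it may hold less often.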